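Question: given the step `C/[C:6](=[CH:4]/[C:7](C(F)(F)F)=[O:2])[O:3][C:8](=O)c1ccc(Br)cc1>>C[C:6](/[CH:4]=[C:7](/C(F)(F)F)[O:2][C:8](=O)c1ccc(Br)cc1)=[O:3]`, which bonds change, and how high is its barrier?

Answer: the bond to be made is O2-C8 and the bond to be broken is O3-C8. C8 is the carbonyl carbon of the ester group; it bears its own carbonyl oxygen and the para-bromophenyl ring, and both stay on it in the product. In the reactant the ester link runs through O3 to C6, which also carries the methyl group. C6 is double-bonded to C4, which bears one hydrogen, and C4 is joined to C7, the ketone carbon that carries the trifluoromethyl group and O2. As drawn, O3 and C7 lie on the same side of the C4-C6 double bond. The chain O3, C6, C4, C7, O2 has five atoms, and the acyl group passes from one end of it to the other.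

The bonds inside the chain change in the same step. C6-O3 rises to a double bond, and C4-C6 drops to a single bond. C7-C4 rises to a double bond, and O2-C7 drops to a single bond. O3 starts as the ester oxygen and ends as the oxygen of a methyl ketone; O2 starts as the oxygen of a trifluoromethyl ketone and ends as the ester oxygen. In the product, O2 and C6 lie on the same side of the C7-C4 double bond. Neither structure carries a formal charge. The methyl group stays on C6 and the trifluoromethyl group stays on C7. The two structures are isomers, each an ester and a ketone at once, and they differ in which end of the chain bears the acyl group.

Energies are electronic, at B3LYP-D3(BJ)/def2-SVP; the barrier is counted from the minimum at the reactant end of the path; each number in a solvent rests on single points at the gas-phase geometries and is set against the gas phase; 0.5 kcal/mol or less counts as about the same. For the passage of C8 from O3 to O2, the calculation finds a barrier of 16.0 kcal/mol in the gas phase. With the conductor-like model, acetonitrile raises the barrier by 0.8 kcal/mol; toluene raises it by 0.5 kcal/mol: the second counts as about the same as in the gas phase. With SMD, acetonitrile raises the barrier by 0.6 kcal/mol; toluene raises it by 0.3 kcal/mol: the second counts as about the same as in the gas phase. The conductor-like model and SMD lie within 0.5 kcal/mol of each other in the barrier, for each solvent. Charges are IAO charges. The labelled atoms are the ketone oxygen O2, the ester oxygen O3, the carbons C4, C6 and C7 of the chain, and the carbonyl carbon C8, and at them O2-C8 forms, O3-C8 breaks, C7-C4 and C6-O3 rise to double bonds, and O2-C7 and C4-C6 drop to single bonds. The labelled atoms bear 0.16 e more charge, whatever its sign, at the transition state than at the reactant end of the path. Take 100 steps computed alike whose labelled atoms bear over 0.10 e more charge, signs aside, at the transition state: acetonitrile in the conductor-like model lowers the barrier in 62 of them, leaves it about the same in 21 and raises it in 17; this step is among the 17 with the higher barrier; in SMD acetonitrile raises this step's barrier.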